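`C=[C:5]1O[C:1](C)=[C:9](O)[C:6]1=[O:4]`

What does it do to a four-atom ring contraction if we swap the one group on C9 from hydroxy to methyl and leave everything around it alone?

Let us draw both. The hydroxy member is `C=[C:5]1O[C:1](C)=[C:9](O)[C:6]1=[O:4]>>C=[C:5]1O[C@:1]1(C)[C:9](O)=[C:6]=[O:4]`, and the methyl member is `C=[C:5]1O[C:1](C)=[C:9](C)[C:6]1=[O:4]>>C=[C:5]1O[C@@:1]1(C)[C:9](C)=[C:6]=[O:4]`. In each reactant we have a five-membered ring that holds one oxygen, with C5 carrying the methylene group outside the ring and C6 carrying the carbonyl oxygen O4. In each product C1 and C5 sit with the ring oxygen in a three-membered ring, and C6 hangs outside it as the middle atom of a ketene unit. Between the two pictures C1-C5 forms and C6-C5 breaks. The reacting atoms C1, C5, C6 and C9 make the ring of four at the saddle point.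

Where does the varied group sit? It stands on C9. C9 is bonded to C1, one atom of the new bond, and to C6, one atom of the bond that breaks. C9 itself keeps all its neighbours. That leaves us three questions. How high is the barrier in each case? How far has each of the two bonds come at the saddle point? Where does each step end in energy?

Before any energy goes on the board: the level is B3LYP-D3/TZVP in the gas phase and the energies are given in electronic energy, unless something else is named; a barrier is counted from the reactant as the data set optimised it on its own. The energies are the RGD1 data set's own, at B3LYP-D3/TZVP; the set assigned each saddle point to its reaction with a trained classifier and reports no path followed from any of them at a DFT level; bond orders and charges are ours, at B3LYP-D3(BJ)/def2-SVP on the data set's geometries.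

For the barrier the calculation gives that the barrier in electronic energy at B3LYP-D3/TZVP in the gas phase (above the reactant as the data set optimised it on its own) of the hydroxy member and that of the methyl member lie 0.7 kcal/mol apart, which counts as about the same.

Now the saddle points, and we note that the bond orders are of Wiberg's kind, in the IAO basis, at B3LYP-D3(BJ)/def2-SVP on the data set's geometries. We ask about the bond at C6, the carbon that becomes part of the ketene unit: the share of its change in bond order that C6-C5 has made at the transition state of the methyl member, 60%, and that at the transition state of the hydroxy member, 61%, are about the same. Next the bond at C1, on the other side of C9: the share of its change in bond order that C5-C1 has made at the transition state of the methyl member, 58%, and the share of its change in bond order that C1-C5 has made at the transition state of the hydroxy member, 59%, are about the same. On how evenly the two bonds change, the calculation gives that the synchronicity at the transition state of the methyl member, 0.99, and that at the transition state of the hydroxy member, 0.98, are about the same. For each member's own saddle point we write down that the transition state of the hydroxy member is late, and that the transition state of the methyl member is central.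

That leaves the product side, where the calculation gives that the reaction energy in electronic energy at B3LYP-D3/TZVP in the gas phase (between the molecules of the two sides, each as the data set optimised it on its own) for the methyl member, 44.6 kcal/mol, is lower than that for the hydroxy member, 53.0 kcal/mol.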